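In the reaction as drawn, `C/[N:1]=[CH:3]/[CH:7]=[CH:2]\[O:5][C:6](=O)c1ccco1>>C[N:1](/[CH:3]=[CH:7]\[CH:2]=[O:5])[C:6](=O)c1ccco1`, a methyl group sits on the imine nitrogen N1, and O5 carries the acyl carbon C6, which bears a doubly bonded oxygen and a furan ring joined through the ring carbon next to the ring oxygen. As drawn, from left to right, this step is a 1,5-shift of an acyl group from oxygen to nitrogen. The reactant is an enol ester: O5 sits on C2, the end of a chain of three methine carbons, C2, C7 and C3, and C3 is the imine carbon. Its double bonds lie between N1 and C3 and between C7 and C2, and C3 and O5 are drawn cis across the latter. The product is an amide whose nitrogen N1 carries the methyl group, C6 and C3; C2 is an aldehyde carbon, and N1 and C2 are drawn cis across the double bond between C3 and C7. The bond N1-C6 forms and O5-C6 breaks. In the same step, N1-C3 drops to a single bond, C3-C7 rises to a double bond, C7-C2 drops to a single bond, and C2-O5 rises to a double bond. The zero of every barrier is the reactant at its lowest located minimum; the geometries are those optimised in the gas phase, and a solvent model enters by single-point energies on them; the level is B3LYP-D3(BJ)/def2-SVP throughout, and the kind of energy is electronic. This step's barrier is 12.9 kcal/mol in the gas phase and 10.8 kcal/mol in a conductor-like polarizable continuum model of acetonitrile: a change of -2.1 kcal/mol. Across the 155 steps counted in this class, the median of the shifts is -1.8 kcal/mol, and -2.9 kcal/mol to -0.5 kcal/mol is the span of eight in ten; this step belongs to those counted and lies within that span. Where a further step of this class comes in, to get the barrier in the conductor-like model of acetonitrile, take 1.8 kcal/mol off the one in the gas phase, the margin being 1.3 kcal/mol, the farthest that the span runs from its median; the margin speaks of the shift alone and leaves open whether the continuum model is right; more than half of the median shift is margin here (1.3 kcal/mol of 1.8 kcal/mol): the direction carries to a further step, the size much less so. Worked through for this step, 12.9 kcal/mol less 1.8 kcal/mol equals 11.1 kcal/mol; the calculation in the conductor-like model of acetonitrile gives 10.8 kcal/mol; the two lie 0.3 kcal/mol apart, inside the margin; with nothing taken off the gap would be 2.1 kcal/mol.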